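`CC(C)C/[C:4](C)=[S+:5]/[O-:7].FC(F)(F)[C:8]#[CH:3]>>CC(C)C[C@@:4]1(C)[S:5][O:7][CH:3]=[C:8]1C(F)(F)F`

`C/[C:4](C1CCCC1)=[S+:5]\[O-:7].FC(F)(F)[C:8]#[CH:3]>>C[C@:4]1(C2CCCC2)[S:5][O:7][CH:3]=[C:8]1C(F)(F)F`

The two reactions drawn here belong to one class: read from left to right, each is a 1,3-dipolar cycloaddition of a sulfine (a thiocarbonyl oxide) to an alkyne.

The single change between the two structures is the group on C4: the isobutyl member carries an isobutyl group there, attached through its methylene carbon, and the cyclopentyl member carries a cyclopentyl group, attached through a ring carbon that bears one hydrogen. This group stands directly on an atom that forms a new bond. The rest of the drawing is common to both members. C4 also bears a methyl group and is double-bonded to S5, and S5 carries O7; these three atoms make up the sulfine, drawn with a formal positive charge on S5 and a formal negative charge on O7. The partner is trifluoropropyne, a terminal alkyne in which C3 bears the hydrogen, C8 bears the trifluoromethyl group, and the two are joined by a triple bond. Two bonds form, C4-C8 and O7-C3, and no bond is drawn as breaking outright. C4-S5 drops to a single bond, and C8-C3 is drawn as a double bond in the product. Each product is a neutral five-membered ring that runs from C4 through S5, O7, C3 and C8 back to C4. In it, C4 bears the methyl group and the isobutyl or cyclopentyl group, and C8 keeps the trifluoromethyl group.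

A gap is called only where it is larger than 1.0 kcal/mol; the kind of energy and the medium stay the same throughout: electronic energy, in the gas phase; the zero of both barriers is the separated molecules; each structure is the one optimised at B3LYP-D3(BJ)/def2-SVP, whatever the level of its energy.

The isobutyl member comes to a barrier of 8.2 kcal/mol at B3LYP-D3(BJ)/def2-SVP, the cyclopentyl member to one of 6.2 kcal/mol; the cyclopentyl member's is the lower by 2.0 kcal/mol.

At B3LYP-D3(BJ)/def2-TZVP one finds a barrier of 18.0 kcal/mol for the isobutyl member and of 16.1 kcal/mol for the cyclopentyl member: the two lie 1.9 kcal/mol apart, and the cyclopentyl member has the lower barrier.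

The barriers move by +9.8 kcal/mol for the isobutyl member and by +9.9 kcal/mol for the cyclopentyl member between B3LYP-D3(BJ)/def2-SVP and B3LYP-D3(BJ)/def2-TZVP; with its sign, as the cyclopentyl member's barrier less the isobutyl member's, the gap reads -2.0 kcal/mol and then -1.9 kcal/mol: a move of 0.1 kcal/mol.

Taking the counted pairs of the class together, 562 pairs of 457 reactions, the sizes of the moves have these medians: 8.1 kcal/mol for a barrier, 0.6 kcal/mol for a gap; for eight of ten gaps the move is 1.0 kcal/mol or less; of the 276 pairs whose gap is called at B3LYP-D3(BJ)/def2-SVP, the order at B3LYP-D3(BJ)/def2-TZVP is the same in 217, the reverse in none and too close to call in 59; the count takes in this pair too.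

Turning to a further pair of the class, take the gap at B3LYP-D3(BJ)/def2-SVP as the estimate of the gap at B3LYP-D3(BJ)/def2-TZVP, usually to within 1.0 kcal/mol; the barriers themselves move at least twice as far: 8.1 kcal/mol in the median against 0.6 kcal/mol; what is counted is what the change of level does to a pair's gap, not the error of either level.

Worked on this pair: a move of 0.1 kcal/mol, within the allowance of 1.0 kcal/mol; the cyclopentyl member has the lower barrier at B3LYP-D3(BJ)/def2-SVP and at B3LYP-D3(BJ)/def2-TZVP alike: the order holds.

How often such an estimate holds was counted on some computed cases of the class; for further cases it may hold less often.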